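What could the forecaster see, and what stayed hidden from it? It had the structures, the bonds that change, the level and the medium, and it had no number from the calculation. The step is drawn as `CO[C@@H:8]1[CH:7]=[C:2](C(C)C)[C:6]1=O>>CO/[CH:8]=[CH:7]\[C:2](C(C)C)=[C:6]=O`.

The step drawn here, read from left to right, is an electrocyclic ring opening of a cyclobutenone to a vinylketene.

What can be read off the left side? Four carbons make the ring: C6, the carbonyl carbon; C2, which bears the isopropyl group; C7, which bears a hydrogen; and C8, which bears the methoxy group and a hydrogen. C2 and C7 share the ring double bond. On the way to the right side, C6-C8 breaks, C2-C7 drops to a single bond, and C6-C2 and C7-C8 each rise to a double bond. In the drawn product the methoxy group and C2 stand on the same side of the C7-C8 double bond. What the drawing withholds is everything that needs a calculation: the height of the saddle point, the length of C6-C8 there, and the place of that point between the two ends.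

The forecaster reasoned that everything would hinge on the stretching of C6-C8. It inferred an inward rotation of the methoxy group on the way to that product. It reasoned that an oxygen lone pair would then push into the forming ketene pi system and be repelled. The forecaster concluded that this route should cost clearly more than the same opening of a ring without the methoxy group. The forecaster judged the isopropyl group on C2 a spectator. Opening the ring should release energy, and that alone would pull the transition state toward the reactant. The inward penalty should hold it back again, so the forecaster expected a transition state neither early nor late but midway. It expected a barrier set by that penalty and a breaking bond clearly stretched.

What has to be established before any of this can be tested? There must be a real saddle point joining the two ends. The optimised structure has a single imaginary frequency of 690i cm-1, and the path runs in one stage.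

Before the height comes the yardstick: unless something else is named, an energy here is an electronic energy at ωB97M-V/def2-TZVP on geometries from B3LYP-D3(BJ)/def2-SVP in the gas phase, and a barrier is counted from the minimum at the reactant end of the path. How high, then, is the pass? The climb comes out as a barrier of 38.5 kcal/mol in electronic energy above the minimum at the reactant end of the path at ωB97M-V/def2-TZVP//B3LYP-D3(BJ)/def2-SVP in the gas phase. The blind forecast of 34.0 kcal/mol for the barrier in electronic energy above the minimum at the reactant end of the path at ωB97M-V/def2-TZVP//B3LYP-D3(BJ)/def2-SVP in the gas phase was 4.5 kcal/mol too low.

And where does the path end, once the pass is crossed? The balance of the step stands at a reaction energy in electronic energy between the minima at the two ends of the path at ωB97M-V/def2-TZVP//B3LYP-D3(BJ)/def2-SVP in the gas phase that comes to 2.6 kcal/mol.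

The geometry is the next thing to ask about: how long is the breaking bond at the pass? The optimised structures have a C6-C8 distance of 1.58 Å at the reactant end of the path and a C6-C8 distance of 2.14 Å at the transition state. The forecast of 2.15 Å for C6-C8 was 0.01 Å too long, which counts as a hit.

A distance alone cannot say how much bonding remains, so the electrons have to be asked as well. The bond orders are of Wiberg's kind, in the IAO basis and the charges are IAO charges, at B3LYP-D3(BJ)/def2-SVP. Has charge shifted on the two ends of the breaking bond? The carbonyl carbon carries 0.34 e on C6 at the reactant end of the path and 0.34 e on C6 at the transition state. The methoxy-bearing carbon carries 0.04 e on C8 at the reactant end of the path and 0.00 e on C8 at the transition state.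

How far have the four changing bonds come at the pass? The calculation has a C6-C8 bond order of 0.40, and beside it stand a C6-C2 bond order of 1.32, a C7-C8 bond order of 1.29 and a C2-C7 bond order of 1.39. C6-C8 stands at 57% of its change in bond order. The blind forecast that the transition state would be central holds: the transition state is central.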